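Start with the drawing: `OC[C:4]([CH2:6][CH2:2][CH:8]=[CH2:1])=[CH2:9]`. The one group worth noting is the hydroxymethyl on C4, the inner carbon of the alkene whose methylene end is C9. C4 is bonded to C6, C6 to C2 and C2 to C8, and C6 and C2 are both plain methylene carbons. C8 carries one hydrogen and the methylene end of the second alkene, C1. The reacting carbons are C9, C4, C6, C2, C8 and C1, six in a row with an alkene at each end. The hydroxyl oxygen is not one of them.

The change can be written in one line: `OC[C:4]([CH2:6][CH2:2][CH:8]=[CH2:1])=[CH2:9]>>OC[C:4](=[CH2:6])[CH2:9][CH2:1][CH:8]=[CH2:2]`. C1-C9 forms and C2-C6 breaks. C8-C2 rises to a double bond and C6-C4 rises to a double bond, while C1-C8 drops to a single bond and C4-C9 drops to a single bond. The product, `C=CCCC(=C)CO`, is the same compound drawn again, with the hydroxymethyl still on C4 and C6 now the methylene end of its alkene.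

Both paths make and break exactly these bonds, and in each the six reacting atoms form a ring at the transition state. What separates them is the name of that ring's shape: chair on one path, boat on the other.

The forecaster reasoned that the chair would keep the two allyl-like fragments staggered. The forecaster pictured the boat with the two fragments eclipsed and with C4 and C8 close together. It thought that these central carbons would repel each other there. The forecaster judged that a single hydroxymethyl group would not change this picture. The forecaster judged that the chair transition state should lie clearly below the boat by a gap typical of an open-chain diene.

What follows is electronic energy at ωB97M-V/def2-TZVP on geometries from B3LYP-D3(BJ)/def2-SVP in the gas phase wherever nothing else is named, with each barrier counted from the reactant at its lowest located minimum. The blind forecast that the chair path would have the lower barrier holds: the barrier in electronic energy above the reactant at its lowest located minimum at ωB97M-V/def2-TZVP//B3LYP-D3(BJ)/def2-SVP in the gas phase on the boat path, 45.0 kcal/mol, is higher than that on the chair path, 37.7 kcal/mol. On the size of the gap, the blind forecast of 6.0 kcal/mol for the gap by which the chair path would lie below the other, both barriers taken in electronic energy above the reactant at its lowest located minimum at ωB97M-V/def2-TZVP//B3LYP-D3(BJ)/def2-SVP in the gas phase, came out 1.3 kcal/mol too small, which counts as a hit.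

The two ends of the reaction need a word as well: the reaction energy in electronic energy between the separate, relaxed molecules of the two sides at ωB97M-V/def2-TZVP//B3LYP-D3(BJ)/def2-SVP in the gas phase on the boat path, 0.0 kcal/mol, and that on the chair path, 0.0 kcal/mol, are about the same. For the fork itself, the chair path is favoured over the boat path, of the paths computed, and the barrier in electronic energy above the reactant at its lowest located minimum at ωB97M-V/def2-TZVP//B3LYP-D3(BJ)/def2-SVP in the gas phase of the chair path lies 7.3 kcal/mol below that of the boat path.

Next come the transition states themselves, the part a drawing cannot give. Bond orders are Wiberg bond orders in the IAO basis and charges are IAO charges, at B3LYP-D3(BJ)/def2-SVP. On where they stand along the way, the transition state is central in both paths.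

Charges come next, at C1, C2, C6 and C9, the four carbons on the bond that forms and the bond that breaks. The two paths are about the same in the charge on C1, the charge on C2, the charge on C6 and the charge on C9, all at the transition state. Bond orders are the place to spend time. Start with C1-C9, where the share of its change in bond order that C1-C9 has made at the chair transition state, 51%, is larger than that at the boat transition state, 44%. Then comes C2-C6, where the share of its change in bond order that C2-C6 has made at the boat transition state, 56%, is larger than that at the chair transition state, 49%.

The two barriers also stand at the level of the geometries, where the barrier in electronic energy above the reactant at its lowest located minimum at B3LYP-D3(BJ)/def2-SVP in the gas phase on the chair path, 32.5 kcal/mol, is lower than that on the boat path, 38.7 kcal/mol.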